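`O=c1o[cH:8][cH:9][cH:4][cH:1]1.CC(C)[C:5](C)=[CH2:2]`

Let us start with what we can read off the board. C8 is bonded to the ring oxygen, and C1 stands next to the carbonyl carbon of the ring ester. On the alkene, C2 is a bare methylene end, while C5 carries a methyl group and an isopropyl group. The reaction as drawn is `O=c1o[cH:8][cH:9][cH:4][cH:1]1.CC(C)[C:5](C)=[CH2:2]>>CC(C)[C@:5]1(C)[C@H:1]2C(=O)O[C@H:8]([CH:9]=[CH:4]2)[CH2:2]1`. As drawn, from left to right, this step is a Diels-Alder reaction of a 2-pyrone with an alkene. Two bonds form, C1-C5 and C8-C2. In the ring, C4-C9 rises to a double bond while C1-C4 and C8-C9 drop to single bonds, and in the alkene, C5-C2 drops to a single bond.

What should happen, going by the structures alone? The forecaster reasoned that the ring would supply a four-carbon diene from C1 through C4 and C9 to C8. It expected both new bonds to close through a single transition state with no intermediate, in one stage. The forecaster thought that C1-C5 would be slow to form because C5 would become a quaternary carbon. It reasoned, probably mistakenly, that the ring oxygen would push electron density onto C8; that oxygen's lone pair enriches C9 and C1 instead. The forecaster reasoned that C2 would carry the larger orbital lobe. It concluded that C8-C2 would change before C1-C5. The forecaster reasoned that the ring would have to give up delocalisation and that the alkene would be an unactivated partner. It expected no fast reaction for that reason. The forecaster judged that the transition state would sit midway between reactants and product, central in position.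

Now we turn to the calculation. The level is B3LYP-D3(BJ)/def2-SVP in the gas phase and the energies are given in electronic energy, unless something else is named; a barrier is counted from the complex of the two partners. Bond orders are Wiberg bond orders in the IAO basis. Let us keep our eyes on C8-C2 and C1-C5 along the climb: at 24% of the stretch of the path in which the bonds change the electronic energy at B3LYP-D3(BJ)/def2-SVP in the gas phase is 19.2 kcal/mol above the complex of the two partners, with C1-C5 at 2.69 Å (bond order 0.11), C8-C2 at 2.24 Å (0.23).

Where does the transition state lie? The transition state lies at 40% of the stretch of the path in which the bonds change. On its place along the path: the blind forecast that the transition state would be central does not hold: judged by how far the bond changes have come at the transition state, 39% on average (under 40% early, over 60% late), the transition state is early; the per cent of the stretch says where it lies on the way, which is another measure.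

How high is the transition state? We find a barrier in electronic energy above the complex of the two partners at ωB97M-V/def2-TZVP//B3LYP-D3(BJ)/def2-SVP in the gas phase that comes to 26.3 kcal/mol. Beside it stands a barrier in electronic energy above the complex of the two partners at B3LYP-D3(BJ)/def2-SVP in the gas phase that comes to 23.3 kcal/mol. The blind forecast of 27.0 kcal/mol for the barrier in electronic energy above the complex of the two partners at B3LYP-D3(BJ)/def2-SVP in the gas phase lies 3.7 kcal/mol over the calculated value.

Do C8-C2 and C1-C5 change together or one after the other? The blind forecast that C8-C2 would change before C1-C5 along the path holds: along the path C8-C2 changes before C1-C5. C8-C2 reaches half of its change at 40% of the stretch of the path in which the bonds change, and C1-C5 reaches half of its change at 58% of that stretch. At the transition state, C1-C5 is less advanced than C8-C2. As for the number of stages, the blind forecast that the path would run in one stage holds: the path has a single stage.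

We come back to C8-C2 and C1-C5 once more: at 97% of the stretch of the path in which the bonds change the electronic energy at B3LYP-D3(BJ)/def2-SVP in the gas phase is 7.4 kcal/mol below the complex of the two partners, with C1-C5 at 1.82 Å (bond order 0.83), C8-C2 at 1.55 Å (0.97). At 97% of that stretch the path is not yet at its end: the energy there lies 10.0 kcal/mol above the minimum at the product end of the path. The calculation gives a reaction energy in electronic energy between the minima at the two ends of the path at B3LYP-D3(BJ)/def2-SVP in the gas phase that comes to -17.4 kcal/mol. B3LYP-D3(BJ)/def2-SVP puts this step's reaction energy too high: on the same geometries ωB97M-V/def2-TZVP gives -24.5 kcal/mol.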